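Here is the vinyl reaction as drawn: `C=C/[CH:7]=[N+:9](\C)[CH2-:5].CO[C:3]#[C:2]C>>C=C[C@@H:7]1[N:9](C)[CH2:5][C:3](OC)=[C:2]1C`. Which groups sit on the reacting atoms? C7 carries a vinyl group, N9 carries a methyl group and C5 is a methylene end. On the alkyne, C2 bears a methyl group and C3 a methoxy group. Two bonds must form, C7-C2 and C5-C3, and the product holds a five-membered ring.

The second reaction changes one thing: the group on C7 is methyl in `[CH2-:5]/[N+:9](C)=[CH:7]/C`, and the alkyne `CC#COC` stays as it is. The group that varies sits directly on C7, an atom of a forming bond.

What would you say from the structures alone? The forecaster reasoned that the methoxy oxygen would push electron density into the triple bond. It reasoned that the alkyne's filled orbital would then have to meet the empty orbital of the molecule carrying C7. It also reasoned that a vinyl group would lower that empty orbital and spread the developing charge, while a methyl group would do nothing helpful there. The forecaster argued that vinyl would also interfere less with bond formation at C7. The forecaster thought that vinyl would stabilise the starting molecule too, and that this would work partly against the advantage. The forecaster concluded that the vinyl member would have the lower barrier, and it guessed the size of the gap too.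

Energies are given in electronic energy at ωB97M-V/def2-TZVP//B3LYP-D3(BJ)/def2-SVP in the gas phase, unless something else is named, and a barrier is counted from the separated molecules. The blind forecast that the vinyl member would have the lower barrier does not hold: the barrier in electronic energy above the separated molecules at ωB97M-V/def2-TZVP//B3LYP-D3(BJ)/def2-SVP in the gas phase for the methyl member, -0.4 kcal/mol, is lower than that for the vinyl member, 0.7 kcal/mol. The barrier in electronic energy above the separated molecules at ωB97M-V/def2-TZVP//B3LYP-D3(BJ)/def2-SVP in the gas phase of the methyl member lies 1.1 kcal/mol below that of the vinyl member. On the size of the gap, the blind forecast of 1.5 kcal/mol for the gap by which the vinyl member would lie below the other, both barriers taken in electronic energy above the separated molecules at ωB97M-V/def2-TZVP//B3LYP-D3(BJ)/def2-SVP in the gas phase, came out 2.6 kcal/mol too large.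

What about the transition states? Begin with the bond at the atom that carries the changed group. The bond orders are of Wiberg's kind, in the IAO basis, at B3LYP-D3(BJ)/def2-SVP. The two members are about the same in the C7-C2 distance and the share of its change in bond order that C7-C2 has made, all at the transition state. The transition state is early in both members.

Now turn to the other new bond, the one at the methylene end. C5-C3 at the transition state of the vinyl member, 2.34 Å, is shorter than that bond at the transition state of the methyl member, 2.50 Å. You can read the same bond through its order as well: the share of its change in bond order that C5-C3 has made at the transition state of the methyl member, 15%, is smaller than that at the transition state of the vinyl member, 21%. Now set the two new bonds side by side within each member: C5-C3 at the transition state of the vinyl member, 2.34 Å, is shorter than C7-C2, 2.79 Å, and C5-C3 at the transition state of the methyl member, 2.50 Å, is shorter than C7-C2, 2.80 Å.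

And where do the two steps end? The reaction energy in electronic energy between the separate, relaxed molecules of the two sides at ωB97M-V/def2-TZVP//B3LYP-D3(BJ)/def2-SVP in the gas phase for the methyl member, -98.9 kcal/mol, is lower than that for the vinyl member, -90.8 kcal/mol.

Does the C5-C3 distance at the transition state go along with the barrier in this pair?

In this pair the lower barrier in electronic energy above the separated molecules at ωB97M-V/def2-TZVP//B3LYP-D3(BJ)/def2-SVP in the gas phase goes with the longer C5-C3 distance at the transition state.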